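The groups at the reacting atoms can be read off the reaction as drawn: `C=C/[CH:5]=[N+:3](/C)[O-:6].COC[C:2]#[CH:7]>>C=C[C@@H:5]1[N:3](C)[O:6][CH:7]=[C:2]1COC`. The step drawn here, read from left to right, is a 1,3-dipolar cycloaddition of a nitrone to an alkyne.

What does the nitrone bring to the reaction? Its reacting unit runs through C5, N3 and O6. C5 is joined to N3 by a double bond and carries one hydrogen and a vinyl group. N3 carries a methyl group and the positive formal charge. O6 is bonded to N3 alone and carries the negative formal charge.

What does the alkyne bring? C2 and C7 are joined by a triple bond. C7 is the terminal carbon and bears one hydrogen. C2 bears the only substituent, a methoxymethyl group: a methylene joined to an ether oxygen, which in turn carries a methyl group. Neither the methylene nor the ether oxygen has a bond that changes.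

Which bonds change? Two bonds form. C5-C2 is a new bond between the vinyl-bearing carbon of the nitrone and the substituted carbon of the alkyne. O6-C7 is a new bond between the oxygen of the nitrone and the terminal carbon of the alkyne. C5-N3 drops to a single bond, and C2-C7 goes from a triple bond to a double bond.

What is new in the product? The ring closed by the two new bonds has five atoms. C5 now bears its vinyl group and hydrogen as a stereocentre, N3 is a neutral ring nitrogen with its methyl group, and O6 links N3 to C7.

On geometries from B3LYP-D3(BJ)/def2-SVP throughout: electronic energies in the gas phase, with barriers from the separated molecules. 9.6 kcal/mol at B3LYP-D3(BJ)/def2-SVP, 13.5 kcal/mol at ωB97M-V/def2-TZVP: this step's barrier moves by +3.9 kcal/mol between the two. The 194 steps of its class computed alike show +4.8 kcal/mol in the median for that change, eight of ten between +3.5 kcal/mol and +5.6 kcal/mol: this step lies inside that span. The barrier at B3LYP-D3(BJ)/def2-SVP with the class's median added came within 1.3 kcal/mol of the barrier at ωB97M-V/def2-TZVP in eight of ten or more of these steps: allow for as much on a next step of the class. For this step too the sum came within the allowance: 14.4 kcal/mol, 0.9 kcal/mol from its barrier at ωB97M-V/def2-TZVP.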